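Bonds to make and break, read by their labels off the drawing: `CC[C:1]#[N+:5][CH2-:6].COC(=O)O[CH:7]=[CH2:2]>>CC[C:1]1=[N:5][CH2:6][CH2:2][C@@H:7]1OC(=O)OC`. As drawn, from left to right, this step is a 1,3-dipolar cycloaddition of a nitrile ylide to an alkene. Two bonds form, C1-C7 and C6-C2, and each joins a carbon of one molecule to a carbon of the other: the ethyl-bearing C1 takes the oxygen-bearing alkene carbon C7, and the methylene carbon C6 takes the terminal alkene carbon C2. No pair of atoms bonded on the left ends up unbonded on the right. The left side holds two molecules. One is the ylide, where C1 carries an ethyl group and a triple bond to N5, N5 has the formal plus charge, and C6 has two hydrogens and the formal minus charge. The other is the alkene, where C2 has two hydrogens and C7 has one hydrogen and the oxygen of a methyl carbonate group. The right side holds one molecule, a five-membered ring of C1, N5, C6, C2 and C7. C7-C2 drops to a single bond. The triple bond between C1 and N5 is drawn as a double bond in the ring, an imine. Both formal charges are gone. C7 is a stereocentre in the product, drawn with one configuration. Both reaction energies are differences between the separate, relaxed molecules of the two sides, product side less reactant side; everything here is at B3LYP-D3(BJ)/def2-SVP in the gas phase, the geometries and harmonic frequencies too; throughout this class two molecules become one. In electronic energy the reaction energy is -72.4 kcal/mol, with zero-point energy -66.4 kcal/mol: this step's correction comes to +6.0 kcal/mol. Every vibration keeps some energy even at absolute zero, its zero-point energy; where two molecules join, part of their translation and rotation turns into new vibrations, which add to the product side's zero-point energy. Across all classes, over 22,029 computed steps in which two molecules become one (none larger than 28 non-hydrogen atoms), the middle one of the corrections is +4.5 kcal/mol; four in five stay between +3.4 kcal/mol and +5.6 kcal/mol; where no class is known, add 4.5 kcal/mol to the electronic reaction energy and keep a margin of 1.1 kcal/mol. That count is mostly of cycloadditions, though, and a whole class of any kind can lie outside its margin. For the 262 steps counted in this class alone the correction has a median of +6.1 kcal/mol and spans +5.6 kcal/mol to +6.6 kcal/mol in four cases of five; this step lies inside that range. The reaction energy with zero-point energy of a further step of this class is estimated by its electronic reaction energy plus 6.1 kcal/mol, the margin being 0.5 kcal/mol, as far as that range reaches from the median; a margin here is on the correction alone, not on the reaction energy's own accuracy. The coarser rule, worked on this step, gives -67.9 kcal/mol where the calculation has -66.4 kcal/mol: 1.5 kcal/mol apart, outside the coarser rule's margin of 1.1 kcal/mol. By the class's rule the estimate is -72.4 kcal/mol plus 6.1 kcal/mol, or -66.3 kcal/mol: a gap of 0.1 kcal/mol to the computed -66.4 kcal/mol, inside that rule's margin of 0.5 kcal/mol; of the two the class's rule lands nearer.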